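`C[C:5](C)([O:7]N)[C:1](O)=[O:8]`

The bonds that have to be made and broken here, C1-O7, C5-O8 and C5-O7, stand in the labelled reaction `C[C:5](C)([O:7]N)[C:1](O)=[O:8]>>C[C:5]1(C)[O:8][C@:1]1(O)[O:7]N`. The steps of one class all share one pattern of changing bonds between the same elements; in this step two carbon-oxygen bonds form, a carbon-oxygen bond breaks and a carbon-oxygen double bond becomes a single bond; the members are steps that start from one molecule, taken from two public data sets and computed anew. Membership goes by the changing bonds and by which of them share an atom, not by what else the molecule bears; the largest member has 10 non-hydrogen atoms. The reactant is a carboxylic acid whose alpha carbon, C5, is a quaternary centre: it bears two methyl groups, the carboxyl carbon C1 and the oxygen O7. O7 carries an amino group through an oxygen-nitrogen single bond. C1 bears a hydroxyl group and the doubly bonded oxygen O8. In the step, C5-O7 breaks and C1-O7 forms, and O7 changes its carbon from C5 to C1. C5-O8 forms and C1-O8 drops to a single bond, and O8 ends up bonded to both carbons. The product is an oxirane: its three-membered ring of C1, C5 and O8 is new. Outside the ring, C1 now bears the hydroxyl group and O7 with its amino group, and C5 bears the two methyl groups. C1 is drawn as a stereocentre with a defined configuration. Barriers from the minimum at the reactant end of the path, in electronic energy, in the gas phase, on geometries optimised at B3LYP-D3(BJ)/def2-SVP. Between M06-2X/def2-TZVP and ωB97M-V/def2-TZVP this step's barrier moves by -2.3 kcal/mol: from 72.5 kcal/mol to 70.2 kcal/mol. That move has a median of -3.0 kcal/mol in its class (72 steps computed alike) and runs from -3.9 kcal/mol to -2.4 kcal/mol in eight of ten: this step lies over the upper end of that span. What carries over to a next step computed alike is the barrier at M06-2X/def2-TZVP plus the class's median, with an allowance of 0.9 kcal/mol, as an estimate of the barrier at ωB97M-V/def2-TZVP: in the class itself that held for eight of ten or more of the steps. With nothing added this step's barriers at M06-2X/def2-TZVP and at ωB97M-V/def2-TZVP lie 2.3 kcal/mol apart; the sum with the median, 69.5 kcal/mol, is 0.7 kcal/mol off, within the allowance; that allowance is the span's longer side from the median: a step can lie beyond the end nearer the median and within the allowance. This step belongs to the 72 steps counted.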